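`CO/[C:6]([C:8](=[OH+])[CH:7]=[CH2:5])=[CH:9]\C(C)(C)C`

How far apart do C5 and C9 still stand at the point where this ring starts to close? The step as drawn runs `CO/[C:6]([C:8](=[OH+])[CH:7]=[CH2:5])=[CH:9]\C(C)(C)C>>CO[C:6]1=[C:8](O)[CH+:7][CH2:5][C@@H:9]1C(C)(C)C`.

As drawn, from left to right, this step is a Nazarov cyclisation.

Start with the left side. The cation carries a protonated carbonyl group at C8, and C8 has two carbon neighbours. One is C7, which is double-bonded to the methylene end, C5. The other is C6, which bears a methoxy group and is double-bonded to C9. C9 carries one hydrogen and a tert-butyl group, so that group stands directly on one of the two atoms that have to meet.

On the right side, C5, C7, C8, C6 and C9 make up a five-membered ring. One new bond has to form, C5-C9. C5-C7 drops to a single bond, and so does C6-C9, while C6-C8 rises to a double bond. The methoxy group stays on C6, and the oxygen on C8 is now a hydroxyl group. The formal positive charge sits on oxygen on the left and on C7 on the right.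

That leaves several open questions. How much of the new bond exists at the saddle point? What has happened by then to the two drawn double bonds and to the link between them? Do the two ends of the new bond carry different charges as they approach? How high is the climb, and where does the step end?

By bond order is meant the Wiberg bond order in the IAO basis, by charge the IAO charge, at B3LYP-D3(BJ)/def2-SVP. The transition state shows C5-C9 at 2.35 Å at the transition state, and the closed ring has C5-C9 at 1.54 Å at the product end of the path. The saddle point carries a C5-C9 bond order of 0.31 at the transition state. Along the chain of atoms, the same structure has a C5-C7 bond order of 1.50, a C6-C9 bond order of 1.33 and a C7-C8 bond order of 1.35. As for the new bond's progress, C5-C9 has made 28% of its change in bond order. This is an early transition state. The path has a single stage.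

Now the charges at the two ends. The path begins with C5 with a charge of -0.17 e at the reactant end of the path and C9 with a charge of -0.01 e. The saddle point has C5 with a charge of -0.18 e at the transition state and C9 with a charge of -0.03 e.

That leaves the energy. Unless something else is named, an energy here is an electronic energy at ωB97M-V/def2-TZVP on geometries from B3LYP-D3(BJ)/def2-SVP in the gas phase, and a barrier is counted from the minimum at the reactant end of the path. The calculation arrives at a barrier of 8.1 kcal/mol in electronic energy above the minimum at the reactant end of the path at ωB97M-V/def2-TZVP//B3LYP-D3(BJ)/def2-SVP in the gas phase. The step ends with a -29.0 kcal/mol reaction energy in electronic energy between the minima at the two ends of the path at ωB97M-V/def2-TZVP//B3LYP-D3(BJ)/def2-SVP in the gas phase.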